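`CC[C:4]1=[CH:2][CH:8]=[CH:1][C@H:5]1[B:6](OC)OC>>CC[C:4]1=[CH:5][C@H:1]([B:6](OC)OC)[CH:8]=[CH:2]1`

`CO[B:6](OC)[C@H:5]1[CH:1]=[CH:8][CH:2]=[C:4]1c1ccncc1>>CO[B:6](OC)[C@@H:1]1[CH:5]=[C:4](c2ccncc2)[CH:2]=[CH:8]1`

The two reactions shown share their class: either one, taken from left to right as drawn, is a [1,5]-sigmatropic shift of a boryl group around a cyclopentadiene ring.

Same in both reactions: a ring of five carbons, C1, C2, C4, C5 and C8, and a boryl group with two methoxy groups on its boron, B6. Left-hand side of the ethyl member and of the 4-pyridyl member: a substituted cyclopentadiene with the boryl group on C5, the saturated ring carbon, which also carries one hydrogen. Right-hand side of each: an isomer of that molecule, with C1 as the saturated ring carbon and the boryl group on it.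

The bond changes are identical in the two members, so I note them once. The right-hand side has the B6-C1 bond, which the left-hand side lacks, and the B6-C5 bond is gone. C5-C4 rises to a double bond, and so does C8-C2. C1-C8 drops to a single bond, and so does C2-C4.

The one changed group stands on C4: an ethyl group in the ethyl member, a 4-pyridyl group in the 4-pyridyl member, joined to C4 through the pyridine carbon opposite the ring nitrogen. It stands on C4 on both sides, so it is attached directly to an atom whose ring bonds change, C5-C4 and C2-C4. On the left-hand side, C4 is next to the boron-bearing carbon, C5. On the right-hand side, C5 lies between C4 and the boron-bearing carbon, C1.

Lower means further towards the negative; at 1.0 kcal/mol or less apart, two reaction energies are too close to call; the four reaction energies are computed at B3LYP-D3(BJ)/def2-SVP for the gas phase; either member's reaction energy is a difference between the reactant and the product, each at its lowest located minimum: right-hand side less left-hand side; structures are not part of the comparison: reactants and products are those of B3LYP-D3(BJ)/def2-SVP, and so are the harmonic frequencies; in the zero-point-corrected energy each molecule's electronic energy is raised by the zero-point energy of its harmonic vibrations.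

For the reaction energy in electronic energy the calculation returns 1.0 kcal/mol for the ethyl member and 3.6 kcal/mol for the 4-pyridyl member: a difference of 2.6 kcal/mol, and the ethyl member lies lower.

In the zero-point-corrected energy the reaction energy of the ethyl member is 0.9 kcal/mol and that of the 4-pyridyl member 3.3 kcal/mol; the difference comes to 2.4 kcal/mol, and the lower value belongs to the ethyl member.

Subtracting the ethyl member's reaction energy from the 4-pyridyl member's gives the energy of a formal exchange: the 4-pyridyl member's reaction forwards, the ethyl member's backwards.

From electronic energy to the zero-point-corrected energy, -0.1 kcal/mol is the shift of the ethyl member's reaction energy and -0.3 kcal/mol that of the 4-pyridyl member's: the difference goes from +2.6 kcal/mol to +2.4 kcal/mol, a change of 0.2 kcal/mol.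

For this class the count runs over 65 pairs, which draw on 50 reactions: by size, reaction energies shift by 0.1 kcal/mol in the median and differences change by 0.1 kcal/mol; eight in ten differences change by no more than 0.3 kcal/mol; of 47 pairs with a lower member in electronic energy, that member is still the lower in the zero-point-corrected energy in 47, the other one in none, and the call is too close in none; this pair is part of that count.

Looking ahead to the next pair of this class, take the difference as it stands in electronic energy and use that value in the zero-point-corrected energy: eight pairs out of ten stay within 0.3 kcal/mol; the lower member stays the lower in 47 of 47 pairs that can be ranked; for a single reaction energy the median shift, 0.1 kcal/mol, is not above the 0.1 kcal/mol by which a difference changes; the 0.3 kcal/mol reflects how the differences scatter, not how accurate the harmonic treatment is.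

For this pair the rule is off by 0.2 kcal/mol, a miss within the 0.3 kcal/mol that covers eight pairs in ten; the ranking is the same both times: the ethyl member lies lower in electronic energy and in the zero-point-corrected energy.

How often such an estimate holds was counted on some computed cases of the class; for further cases it may hold less often.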